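Class, look at this step with me: `c1(C)cc(cc(c1-n1c2nc(c(n2cc1Cl)CN(CCC)C[CH:7]=[CH2:8])C(F)(F)F)C)C.C1CC([C:2]#[N+:9][O-:3])CCC1>>C(N(Cc1c(C(F)(F)F)nc2n(-c3c(C)cc(C)cc3C)c(cn21)Cl)C[C@H:7]1[O:3][N:9]=[C:2](C2CCCCC2)[CH2:8]1)CC`

The forecaster thought the alkene unactivated. The forecaster was given the structures, the bonds that change, the method and the questions, but no number. What did it make of the aminomethyl group on that alkene? The forecaster reasoned that this group would offer little conjugation and would withdraw slightly by induction. And the large ring system? The forecaster judged it too distant for much direct electronic effect. You might ask about the cyclohexyl group next. The forecaster expected that group on C2 to donate mildly and to point away from the alkene. The forecaster concluded that the barrier would resemble that of a simple alkyl nitrile oxide adding to a monosubstituted alkene.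

Two further thoughts shaped its number. The forecaster reasoned that bending the linear nitrile oxide would cost energy and that early bond formation would repay part of it. The forecaster assumed that the large substrate would bind the nitrile oxide through dispersion and dipolar contacts, and that losing some of this binding should raise the barrier slightly.

What about the lengths? The forecaster expected C8-C2 to be shorter than C7-O3 at the saddle point, because carbon-carbon bonding at the unhindered terminal carbon should be favourable. The forecaster reasoned that C7-O3 would form at the more substituted carbon and that the oxygen end would interact at longer range.

Now go back to the drawing. On the left, C7 and C8 share a double bond, and the cyclohexyl ring sits on C2 of the nitrile oxide. On the right, C8 is bonded to C2 and C7 is bonded to O3. C8-C7 turns into a single bond, and C2-N9 is drawn as a double bond.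

This is a cycloaddition of a nitrile oxide to a terminal alkene.

Energies and geometries stem from a neural network potential named OrbMol v2. The potential approximates ωB97M-V with def2-TZVPD. A small network taught on related steps at the potential's target DFT level corrected geometries and energies alike.

Energies are gas-phase electronic energy, measured from the two partners' complex.

So how high is the climb? The calculation arrives at a barrier that comes to 22.1 kcal/mol. One arrangement and conformer of the partners was followed, and a lower one is not ruled out.

The blind guess of 16.0 kcal/mol for the barrier lies 6.1 kcal/mol under the calculated value.

Now look at the energy balance of the whole step, where you get a reaction energy of -41.3 kcal/mol from start to end of the path.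

What do the bonds look like at the saddle point? Wiberg bond orders and charges stem from GFN2-xTB. Among the bonds of the old framework you find C8-C7 with a bond order of 1.70 in the transition state, C2-N9 with a bond order of 2.12 and N9-O3 with a bond order of 1.35. The new bonds show C8-C2 with a bond order of 0.26 and C7-O3 with a bond order of 0.18.

Where does the charge go? The substrate has given up electron density at the saddle point, and the cyclohexyl nitrile oxide has taken up electron density at the transition state.

Finally, the distances. For the carbon-carbon bond, compare C8-C2 at 1.51 Å at the path's product end with a C8-C2 distance of 2.18 Å in the transition structure.

The forecast of 2.20 Å for C8-C2 is 0.02 Å longer than the calculated value.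

The carbon-oxygen bond offers C7-O3 at 1.45 Å at the end of the path beside a C7-O3 length of 2.32 Å at the saddle point.

The forecast of 2.42 Å for C7-O3 is 0.10 Å longer than the calculated value.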